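`O=[C:8]1[CH2:2][C:9](c2ccccc2)=[C:7](Cl)[CH2:5][O:3]1`

As drawn, a phenyl group sits on C9 and a chlorine atom on C7, the two carbons of the ring double bond, in the step `O=[C:8]1[CH2:2][C:9](c2ccccc2)=[C:7](Cl)[CH2:5][O:3]1>>O=[C:8]=[O:3].Cl[C:7]([C:9](c1ccccc1)=[CH2:2])=[CH2:5]`. As drawn, from left to right, this step is a retro-hetero-Diels-Alder loss of carbon dioxide from a 3,6-dihydro-2-pyranone to a diene. The reactant `O=[C:8]1[CH2:2][C:9](c2ccccc2)=[C:7](Cl)[CH2:5][O:3]1` is a six-membered ring of five carbons and one oxygen, and its atoms run C8, C2, C9, C7, C5, O3 and back to C8. C8 is the carbonyl carbon of a cyclic ester: it carries a doubly bonded oxygen outside the ring and is joined to the ring oxygen O3. C2 is a methylene group standing between C8 and C9, with the carbonyl carbon on one side and the phenyl-bearing carbon on the other. C5 is a second methylene group, standing between C7 and O3, with the chlorine-bearing carbon on one side and the ring oxygen on the other. Each of these two methylene carbons carries two hydrogens and no further group. The phenyl group thus stands next to C2, and the chlorine atom stands next to C5.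

Two bonds break in this step. C2-C8 breaks, which opens the ring between a methylene carbon and the carbonyl carbon. C5-O3 breaks, which opens it between the other methylene carbon and the ring oxygen. No bond forms between atoms that were unbonded in the reactant; the remaining changes lie in the order of bonds already present. The single ring gives two fragments. One holds C8, O3 and the carbonyl oxygen, and it is carbon dioxide, `O=[C:8]=[O:3]`, in which O3-C8 rises to a double bond. The other is the four-carbon chain of C2, C9, C7 and C5, and it is the diene `[CH2:5]=[C:7](Cl)[C:9](=[CH2:2])c1ccccc1`. In that chain C2-C9 rises to a double bond, C7-C5 rises to a double bond, and C9-C7 drops to a single bond. The phenyl group stays on C9 and the chlorine atom stays on C7, and these two carbons are now the inner carbons of the diene. C2 and C5 are its two methylene ends.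

A bond's progress is the share made of its change in Wiberg bond order from end to end of the path; the energies, electronic, in the gas phase, at B3LYP-D3(BJ)/def2-SVP, count from the minimum at the reactant end of the path. 38.8 kcal/mol up to the saddle point, -1.8 kcal/mol from end to end of the path. The saddle point in numbers: C2-C8 1.72 Å (bond order 0.66) and C5-O3 2.23 Å (bond order 0.26). On the mean the two breaking bonds have come 52% of their way at the saddle point; the 409 steps of its class computed alike show a median of 53%, eight of ten between 50% and 56%: this step lies inside that span. Up to a reaction energy of -0.4 kcal/mol, their median, these steps make up the half with the lower reaction energies, with saddle points at a median of 53%; the other half at 54%: within a point of each other: in this class the two halves do not part; this step is of the half with the lower reaction energies. Beside two other classes computed alike, from the most downhill on, each with its median reaction energy and the median of how far the bonds have come at its saddle points: 120 steps of the kind an epoxidation of an alkene by a peracid (the Prilezhaev reaction): -52.6 kcal/mol, 28%; 657 steps of the kind a 1,3-dipolar cycloaddition of a diazo compound to an alkene: -23.3 kcal/mol, 34%; this step's own class, 409 steps: -0.4 kcal/mol, 53%. In 0 of every 100 steps of this step's class the bond that stands in C2-C8's place is further along at the saddle point than the one in C5-O3's, in 100 the other way round; in 0 the two are level or no call can be made; in this step C5-O3 is the further along. In this step's class the bonds have come within 3 points of the class's median in eight of ten or more of the steps: so much to allow for on a next step of the class. At the more reliable ωB97M-V/def2-TZVP the median reaction energy for the 1,3-dipolar cycloaddition of a diazo compound to an alkene would be about -31 kcal/mol in place of -23.3 kcal/mol.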